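The bonds that have to be made and broken in `COc1ccc([C:2]2=[C:1](C(F)(F)F)[CH2:7][O:8][C:6](=O)[CH2:3]2)cc1>>COc1ccc([C:2]([C:1](C(F)(F)F)=[CH2:7])=[CH2:3])cc1.O=[C:6]=[O:8]` are these: C3-C6 and C7-O8 break, and no pair of atoms that stands apart on the left is joined on the right. As drawn, from left to right, this step is a retro-hetero-Diels-Alder loss of carbon dioxide from a 3,6-dihydro-2-pyranone to a diene.

The left side is one molecule, a cyclic ester with a ring of six atoms. In that ring, C6 is the carbonyl carbon of the ester group and O8 is its ring oxygen. The two bonds that break lie on opposite sides of this group: C3-C6 at the carbonyl carbon and C7-O8 at the ring oxygen. The ring has one carbon-carbon double bond, C2-C1. C2 bears the para-methoxyphenyl group and C1 bears the trifluoromethyl group. The ring's two methylene carbons stand on either side of that double bond, with C3 bonded to C2 and C7 bonded to C1.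

The right side is two molecules, an open-chain diene and carbon dioxide. Carbon dioxide consists of C6, O8 and the carbonyl oxygen of the ester, and O8-C6 rises to a double bond. The diene is the chain of C3, C2, C1 and C7, with C3 and C7 as its methylene ends. C3-C2 rises to a double bond, and C1-C7 rises to a double bond. C2-C1 drops to a single bond, and the two substituents stand on the inner carbons of the diene.

A reaction energy here is the product side's energy less the reactant side's, taken between the separate, relaxed molecules of the two sides; the level is B3LYP-D3(BJ)/def2-SVP in the gas phase, for geometries and harmonic frequencies too; the class is one in which one molecule becomes two; 298.15 K, every species an ideal gas at 1 atm. The electronic reaction energy of this step, 3.9 kcal/mol, becomes -10.9 kcal/mol in free energy: the correction amounts to -14.8 kcal/mol. One molecule ends as two, so vibration has turned into free motion: the entropy term alone comes to -12.3 kcal/mol; the remaining -2.5 kcal/mol of the correction comes from zero-point energy and thermal enthalpy. Over 8,144 computed steps of every class in which one molecule becomes two (up to 24 non-hydrogen atoms), around a median of -15.1 kcal/mol, four in five of the corrections lie from -17.1 kcal/mol to -13.3 kcal/mol; a step of an unknown class can go by this: take 15.1 kcal/mol off its electronic reaction energy, give or take 2.0 kcal/mol. The margin is too narrow for some kinds of splitting, though, which take off about 18 kcal/mol. Within the class, over 492 counted steps, the correction has its median at -14.5 kcal/mol; -15.2 kcal/mol to -13.7 kcal/mol holds four of five; this step's own correction lies inside that range. With the class known, take 14.5 kcal/mol off a further step's electronic reaction energy to get the one in free energy, with a margin of 0.8 kcal/mol, as far as that range reaches from the median; such a margin covers the correction alone and says nothing of how accurate either reaction energy is. On this step, by the count of molecules alone, 3.9 kcal/mol less 15.1 kcal/mol gives -11.2 kcal/mol, 0.3 kcal/mol from the computed -10.9 kcal/mol: inside the count's margin of 2.0 kcal/mol. The class's rule yields 3.9 kcal/mol less 14.5 kcal/mol, that is -10.6 kcal/mol, and leaves 0.3 kcal/mol to the computed -10.9 kcal/mol: inside the class's margin of 0.8 kcal/mol; the two estimates are equally close.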